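Question: Trace the step `[cH:4]1[cH:10][cH:1][n:3][n:11][cH:5]1.O=[N+]([O-])/[CH:9]=[CH:8]/C(F)(F)F>>O=[N+]([O-])[C@H:9]1[C@H:1]2[CH:10]=[CH:4][C@H:5]([N:11]=[N:3]2)[C@@H:8]1C(F)(F)F` along its path, from the structures to the transition state and on towards the product end.

Answer: At the reactant end of the path there are two separate molecules. The first is a six-membered ring with two adjacent nitrogens and four carbons, each carbon carrying one hydrogen. The second is an alkene with a nitro group at one end and a trifluoromethyl group at the other.

Now the labels. The ring runs C4, C10, C1, N3, N11, C5 and back to C4, so C1 and C5 are the two ring carbons bonded to nitrogen. In the alkene, C9 bears the nitro group and C8 bears the trifluoromethyl group, and both groups stay on those atoms in the product.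

Two bonds form: C1-C9 and C5-C8. No bond is drawn as breaking, and neither nitrogen takes part in a new bond. The product is a bridged bicycle: C1 and C5 are linked by three two-atom bridges, namely N3 and N11, C10 and C4, and C9 and C8. In the drawn product, C9-C8 drops to a single bond, C4-C10 rises to a double bond and N3-N11 gains double-bond character. C1-N3, N11-C5, C10-C1 and C4-C5 are single bonds there.

As drawn, from left to right, this step is a Diels-Alder reaction of an azine with an alkene.

Barriers are counted from the complex of the two partners; unless something else is named they are given in electronic energy, in the gas phase, at B3LYP-D3(BJ)/def2-SVP. Also, by bond order is meant the Wiberg bond order in the IAO basis, by charge the IAO charge.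

The atoms to look at are C1 and C9, and C5 and C8, the ends of the two new bonds. 1% into the stretch of the path in which the bonds change, the electronic energy at B3LYP-D3(BJ)/def2-SVP in the gas phase stands at 10.5 kcal/mol above the complex of the two partners; C1-C9 is 2.68 Å long (bond order 0.04), C5-C8 is 2.61 Å long (0.06).

Where on the path does the transition state lie? The transition state comes at 55% of the stretch of the path in which the bonds change.

How far have the two forming bonds come there on average? The two forming bonds have made 45% of their change in bond order at the transition state, on average: by that measure (under 40% early, over 60% late) it is central; where it lies on the way, in per cent of the stretch, is another measure.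

How high does the transition state stand? The calculation finds a barrier of 26.6 kcal/mol in electronic energy above the complex of the two partners at B3LYP-D3(BJ)/def2-SVP in the gas phase. Beside it stands a barrier of 28.1 kcal/mol in electronic energy above the complex of the two partners at ωB97M-V/def2-TZVP//B3LYP-D3(BJ)/def2-SVP in the gas phase.

The path runs in one stage.

On the product side of the transition state, C1, C9, C5 and C8 are again the atoms to look at. 75% into the stretch of the path in which the bonds change, the electronic energy at B3LYP-D3(BJ)/def2-SVP in the gas phase stands at 19.4 kcal/mol above the complex of the two partners; C1-C9 is 1.96 Å long (bond order 0.65), C5-C8 is 1.83 Å long (0.73).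

At 75% of that stretch the path is not yet at its end: the energy there lies 24.1 kcal/mol above the minimum at the product end of the path. The step as a whole has a reaction energy in electronic energy between the minima at the two ends of the path at B3LYP-D3(BJ)/def2-SVP in the gas phase that comes to -4.7 kcal/mol. For steps of this kind the more reliable ωB97M-V/def2-TZVP puts the reaction energy about 6 kcal/mol lower than B3LYP-D3(BJ)/def2-SVP does, which would make it about -11 kcal/mol for this step.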